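`C=CC[N:8]=[N+:6]=[N-:1].C[C:7]1=[CH:4]C1`

An allyl group sits on N8 of the azide, and a methyl group sits on C7 of the cyclopropene, whose other alkene carbon, C4, bears one hydrogen. The step as drawn is `C=CC[N:8]=[N+:6]=[N-:1].C[C:7]1=[CH:4]C1>>C=CC[N:8]1[N:6]=[N:1][C@H:4]2C[C@@:7]12C`.

As drawn, from left to right, this step is a 1,3-dipolar cycloaddition of an azide to an alkene.

What are the two molecules on the left? One is an allyl azide, with a chain of three nitrogens, N8, N6 and N1, a positive formal charge on N6 and a negative one on N1. The other is a cyclopropene: a three-membered ring of C7, C4 and one methylene carbon, with a double bond between C7 and C4.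

Which bonds are new on the right? Two bonds form, N8-C7 and N1-C4. They join the ends of the nitrogen chain to the two alkene carbons, and a five-membered ring of N8, N6, N1, C4 and C7 closes.

Which bonds are gone? No bond is gone entirely: C7-C4 drops to a single bond, and N8-N6 drops to a single bond.

What is the product? It is one bicyclic molecule without formal charges, with a double bond between N6 and N1. Its five-membered ring shares C4 and C7 with the three-membered ring. C7 bears the methyl group and N8; C4 bears its hydrogen and N1.

Reaction energies are differences between the separate, relaxed molecules of the two sides; the energies are electronic, in the gas phase; both levels are run on one set of geometries, from B3LYP-D3(BJ)/def2-SVP. For this step the calculation gives a reaction energy of -51.0 kcal/mol at M06-2X/def2-TZVP and of -55.2 kcal/mol at ωB97M-V/def2-TZVP; that is a shift of -4.2 kcal/mol. Within the class, over 636 counted steps, shifts run from -4.0 kcal/mol to -2.8 kcal/mol in eight cases of ten, with a median of -3.4 kcal/mol; this step is among those counted and lies under that span. On a further step of the class, the reaction energy at ωB97M-V/def2-TZVP is estimated as the one at M06-2X/def2-TZVP less 3.4 kcal/mol, with a margin of 0.6 kcal/mol, that span's farthest reach from its median; the margin is on the shift between the two levels alone, not on how accurate either level is. This step by the rule: -51.0 kcal/mol less 3.4 kcal/mol comes to -54.4 kcal/mol, against -55.2 kcal/mol at ωB97M-V/def2-TZVP; the two values lie 0.8 kcal/mol apart, outside the margin.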